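`C/[C:8]([O:1]N)=[C:7](\N)[C:3]#N>>C[C:8]#[C:7]N.N#[C:3][O:1]N` is the first reaction of the pair discussed here, and `C[O:10][C@@H:5](C)[CH2:11]O>>C[O+:10]=[C-:5]C.O[CH3:11]` is the second. Each starts from one molecule and ends with two, and the pair shares no molecule.

The reactant of the first reaction, `C/[C:8]([O:1]N)=[C:7](\N)[C:3]#N`, is an alkene with four substituents. One alkene carbon, C8, carries a methyl group and an aminooxy group that is attached through its oxygen, O1. The other alkene carbon, C7, carries an amino group and a cyano group whose carbon is C3. O1 and C3 sit on neighbouring carbons of the double bond, and the four named atoms can be read in a circle: O1, C8, C7, C3. C8-O1, the bond that holds the aminooxy group on the alkene, breaks. C7-C3, the bond to the cyano group, breaks too. O1-C3 forms and joins the two departing groups to each other. C8-C7 rises from a double bond to a triple bond. At the saddle point the reacting atoms form a ring of four. Two molecules stand at the end. One is `C[C:8]#[C:7]N`, an alkyne with the methyl group on C8 and the amino group on C7. The other is `N#[C:3][O:1]N`, in which the cyano carbon C3 is bound to O1 of the aminooxy group. The nitrogen-oxygen bond, the carbon-nitrogen triple bond and every bond to hydrogen are drawn the same on both sides.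

All barriers here stand at ωB97M-V/def2-TZVP on geometries from B3LYP-D3(BJ)/def2-SVP in the gas phase; each barrier is counted from the minimum at the reactant end of the path. Zero-point and thermal terms come from a frequency calculation at B3LYP-D3(BJ)/def2-SVP, at 298.15 K. From electronic energy to free energy, the first reaction's barrier in kcal/mol reads 84.3 (electronic energy), 82.1 (zero-point energy added), 81.9 (enthalpy), 82.3 (free energy, harmonic, 1 atm), 82.3 (free energy, low modes after Grimme, 1 M).

The reactant of the second reaction, `C[O:10][C@@H:5](C)[CH2:11]O`, is a saturated ether alcohol with one stereocentre, C5. C5 carries four different groups: a methoxy group bound through O10, a methyl group, the hydrogen H5, and a hydroxymethyl group whose carbon is C11. C5-C11 breaks, and the hydroxymethyl group leaves the chain. C5-H5 breaks too, and C11-H5 forms, by which the hydrogen passes from the stereocentre to the departing carbon. O10-C5 rises to a double bond. At the saddle point three of the four named atoms, C5, H5 and C11, form a ring; the changing bond to O10 lies outside it. The departing carbon ends with three hydrogens and a hydroxy group: `O[CH3:11]` is methanol. The remainder, `C[O+:10]=[C-:5]C`, keeps the two methyl groups, and it is drawn with a positive formal charge on O10 and a negative one on C5, which now has two neighbours.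

The barrier of the second reaction, kind by kind, in kcal/mol: 83.7 (electronic energy), 78.8 (with zero-point energy), 79.0 (enthalpy), 78.9 (free energy, harmonic, 1 atm), 78.7 (free energy, low modes after Grimme, 1 M). Moving the standard state from 1 atm to 1 M leaves both free-energy barriers as they are: in each reaction one species goes in and one saddle point comes out. Apart from the standard state, the last step moves the first reaction's barrier by about -0.1 and the second's by about -0.2 kcal/mol: the low modes' treatment after Grimme.

Held against each other, the drawings show several things in common. In each reaction two bonds break and one new bond forms between the departing groups. In each, one bond of the part that stays is drawn with one line added on the product side. They differ in much else. The alkene of the first reaction is unsaturated and carries three nitrogen atoms; the ether alcohol of the second is saturated and contains none. At the saddle point the ring counts four atoms, all carbon or oxygen, in the first reaction, and three atoms, one of them hydrogen, in the second. The first reaction gives two products drawn free of formal charges; the second gives one product drawn with a pair of opposite charges. In the first reaction the two bonds that break start from two neighbouring carbons, in the second from one and the same carbon.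

Sorted by the atoms involved, one or more of the bonds that form or break in the second reaction end at a hydrogen atom, in the first reaction none does; both start from one molecule and end as more than one. For the exchange of partners around O1, C8, C7 and C3, -2.2 kcal/mol is the first reaction's zero-point step; the 2,894 reactions from one molecule with no hydrogen among the atoms whose bonds form or break, whose changing bonds close a ring of four, have a median of -1.9, with the first tenth at -3.3 and the last at -0.8 kcal/mol: it lies between the two tenths. In the passage of H5 from C5 to C11, -4.9 kcal/mol is the second reaction's zero-point step; the 830 reactions from one molecule, where a hydrogen goes from carbon to carbon, have a median of -3.7, with the first tenth at -5.2 and the last at -2.7 kcal/mol: it lies between the two tenths. Between the computed cyano shift and the computed hydrogen shift, adding zero-point energy moves the second reaction's barrier by -4.9 and the first reaction's by -2.2 kcal/mol: the second reaction's step is the lower by 2.7 kcal/mol. Counting bonds to hydrogen off the drawings gives seven in the aminooxy alkene and ten in the ether alcohol; above 2,500 cm-1 the first reaction has seven modes in the reactant and seven at the saddle point, the second ten and nine; in both the first count equals the number of bonds to hydrogen atoms. The bond C5-H5, which breaks in the ether alcohol, is one of its ten bonds to hydrogen, and of the two zero-point steps the modes above 2,500 cm-1 give -0.2 in the first reaction and -4.5 kcal/mol in the second, 4.3 kcal/mol apart, the lower in the second reaction; all other modes together give -2.0 in the first and -0.4 kcal/mol in the second. One fragmentation moves a hydrogen and the other moves a cyano carbon, and as in 78 of 100 pairs of this kind, the reaction with a hydrogen among the atoms whose bonds form or break has the lower zero-point step. In the second reaction the bond to hydrogen that is being broken has lost its stiff stretch at the saddle point: that motion has become the way over the barrier; half a quantum of a stretch near 3,000 cm-1, some 4 kcal/mol, is no longer there to be paid. Returning to the two fragmentations whole, the two barriers, within 1.0 kcal/mol of each other in electronic energy, lie 3.6 kcal/mol apart in free energy (low modes after Grimme, 1 M), the first reaction's the higher.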